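`COc1ccc([C:7]#[N+:4][CH2-:8])cc1.FC(F)C[C:5]#[CH:6]>>COc1ccc([C:7]2=[N:4][CH2:8][CH:6]=[C:5]2CC(F)F)cc1`

`[CH:7]#[N+:4][CH2-:8].FC(F)C[C:5]#[CH:6]>>FC(F)C[C:5]1=[CH:6][CH2:8][N:4]=[CH:7]1`

Each of the two reactions drawn here, read from left to right, is a 1,3-dipolar cycloaddition of a nitrile ylide to an alkyne.

The single change between the two structures is the group on C7: the 4-methoxyphenyl member has a 4-methoxyphenyl ring there, and the hydrogen member has a hydrogen atom. C7 gains a bond in the reaction, so the varied group stands directly on a reacting atom. In the 4-methoxyphenyl member, the methoxy group stands on the ring carbon opposite the one bonded to C7.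

The rest of the nitrile ylide is the same in both members. C7 is triply bonded to N4, which bears the formal positive charge, and N4 is singly bonded to C8, a methylene end with the formal negative charge. The alkyne partner is also the same. C5 and C6 are triply bonded, C6 bears a hydrogen atom, and C5 bears a methylene group bonded to a carbon with two fluorine atoms.

Two bonds form, C7-C5 and C8-C6, and none breaks. C5-C6, triple in the alkyne, is drawn double in the products. Each product is a neutral five-membered ring of four carbon atoms and one nitrogen atom, running N4, C8, C6, C5, C7. It has double bonds between C5 and C6 and between C7 and N4, and C8 is its methylene carbon. The fluorinated chain stays on C5, and the varied group stays on C7.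

No lower barrier is named where the two lie within 1.0 kcal/mol; both members' barriers are counted from the separated molecules; the numbers compared are electronic energies in the gas phase; the energies at both levels rest on the geometries optimised at B3LYP-D3(BJ)/def2-SVP. At B3LYP-D3(BJ)/def2-SVP, the 4-methoxyphenyl member has a barrier of 4.6 kcal/mol and the hydrogen member one of 6.1 kcal/mol; the gap is 1.5 kcal/mol, and the lower barrier is the 4-methoxyphenyl member's. At B3LYP-D3(BJ)/def2-TZVP the calculation gives 6.2 kcal/mol for the 4-methoxyphenyl member and 7.3 kcal/mol for the hydrogen member, a gap of 1.1 kcal/mol with the 4-methoxyphenyl member as the lower. Set against B3LYP-D3(BJ)/def2-SVP, B3LYP-D3(BJ)/def2-TZVP moves the 4-methoxyphenyl member's barrier by +1.6 kcal/mol and the hydrogen member's by +1.2 kcal/mol; taken as the hydrogen member's barrier less the 4-methoxyphenyl member's, the gap is +1.5 kcal/mol at B3LYP-D3(BJ)/def2-SVP and +1.1 kcal/mol at B3LYP-D3(BJ)/def2-TZVP, a move of 0.4 kcal/mol. Over 164 counted pairs, made of 191 reactions of this class, by size, the median move is 1.6 kcal/mol for a barrier and 0.2 kcal/mol for a gap, and eight gaps of ten move by 0.6 kcal/mol or less; the order that is called at B3LYP-D3(BJ)/def2-SVP, in 113 pairs, stands at B3LYP-D3(BJ)/def2-TZVP in 101, is turned round in none and is too close to call in 12; this pair is among those counted. Should a further pair of this class come up, the gap at B3LYP-D3(BJ)/def2-TZVP is estimated as the gap at B3LYP-D3(BJ)/def2-SVP, plus or minus 0.6 kcal/mol in eight cases of ten; the barriers themselves move at least twice as far: 1.6 kcal/mol in the median against 0.2 kcal/mol; what is counted is what the change of level does to a pair's gap, not the error of either level. For this pair the gap's move is 0.4 kcal/mol: within the 0.6 kcal/mol that covers eight cases of ten; and the order stands: the lower barrier is the 4-methoxyphenyl member's at B3LYP-D3(BJ)/def2-SVP and at B3LYP-D3(BJ)/def2-TZVP.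

How often such an estimate holds was counted on some computed cases of the class; for further cases it may hold less often.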